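A: Start with `C=[C:1]1O[N:6]=[C:3](N)[N:2]1C`. It is a ring of five atoms. C1 carries an exocyclic methylene group and is bonded to the ring oxygen and to N2. N2 bears a methyl group. C3 carries an amino group and is drawn with a double bond to N6, and N6 is bonded to the ring oxygen.

B: And the product, `C=[C:1]1O[N:6]1/[C:3](N)=[N:2]/C`?

A: There C1, the oxygen and N6 make a ring of three atoms. C1-N6 forms and N2-C1 breaks. N2-C3 rises to a double bond, and C3-N6 drops to a single bond. The four reacting atoms form a ring of four at the transition state.

B: What would one expect from the structures alone?

A: The forecaster reasoned that a comfortable ring of five atoms is traded for a tight ring of three with a trigonal carbon in it. It reasoned that the freed amidine unit would give back too little to compensate. The transition state should therefore be late, in the forecaster's view.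

B: And the timing?

A: The forecaster thought that lengthening N2-C1 would cost little, and it thought that closing the small ring would be the expensive part. It expected N2-C1 to change before C1-N6. It expected no intermediate, so the path should run in one stage. The barrier was expected to be high, and the forecaster committed to a value for it.

B: Then conventions, please.

A: For the energies, barriers are counted from the minimum at the reactant end of the path; unless something else is named they are given in electronic energy, in the gas phase, at B3LYP-D3(BJ)/def2-SVP. For the bonding, charges are IAO charges and bond orders are Wiberg bond orders in the IAO basis.

B: Where do the two sigma bonds stand near the start of the stretch?

A: The calculation gives that at 3% of the stretch of the path in which the bonds change the electronic energy at B3LYP-D3(BJ)/def2-SVP in the gas phase is 29.0 kcal/mol above the minimum at the reactant end of the path, with C1-N6 at 2.18 Å (bond order 0.03), N2-C1 at 1.52 Å (0.94).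

B: Next I want the top of the profile, with the same two bonds.

A: The calculation gives that at 65% of that stretch the energy is 82.3 kcal/mol, with C1-N6 at 1.75 Å (bond order 0.52), N2-C1 at 2.04 Å (0.34).

B: Is that the saddle point?

A: Yes, the transition state comes at 65% of the stretch of the path in which the bonds change. On its position: the blind forecast that the transition state would be late does not hold: judged by how far the bond changes have come, the transition state is central.

B: How does each bond's progress sit on the path?

A: According to the calculation, N2-C1 reaches half of its change at 48% of the stretch of the path in which the bonds change, and C1-N6 reaches half of its change at 65% of that stretch. On the sequence: the blind forecast that N2-C1 would change before C1-N6 along the path has the numbers leaning in its favour: they put N2-C1 ahead, though not by enough on every measure for a firm call.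

B: Any stop on the way?

A: On the shape of the path: the forecast that the path would run in one stage holds: the path runs in one stage.

B: How high is the barrier, then?

A: The calculation gives a barrier in electronic energy above the minimum at the reactant end of the path at B3LYP-D3(BJ)/def2-SVP in the gas phase that comes to 82.3 kcal/mol. A second level on the same geometry gives a barrier in electronic energy above the minimum at the reactant end of the path at ωB97M-V/def2-TZVP//B3LYP-D3(BJ)/def2-SVP in the gas phase that comes to 81.5 kcal/mol.

B: And against the forecast value?

A: On the height: the blind forecast of 50.0 kcal/mol for the barrier in electronic energy above the minimum at the reactant end of the path at B3LYP-D3(BJ)/def2-SVP in the gas phase came out 32.3 kcal/mol too low.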